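The bonds to be made and broken come straight off the drawing `C[B:9](C)[CH2:3][C:4](C(F)F)=[O:2]>>C[B:9](C)[O:2][C:4](C(F)F)=[CH2:3]`: B9-O2 forms and B9-C3 breaks. The step drawn here, read from left to right, is a 1,3-shift of boron from carbon to oxygen in an alpha-boryl ketone. The reactant `C[B:9](C)[CH2:3][C:4](=[O:2])C(F)F` is a ketone. Its carbonyl carbon C4 holds a double bond to O2 and carries a difluoromethyl group, and its other neighbour is the methylene carbon C3. B9 stands on C3 and bears two methyl groups, so it has three carbon neighbours and no bond to oxygen. The chain runs B9, C3, C4, O2, with two carbons between boron and oxygen. In the product `[CH2:3]=[C:4]([O:2][B:9](C)C)C(F)F`, O2 bears B9, C3-C4 rises to a double bond and C4-O2 drops to a single bond, and C3 is a methylene end bound to C4 alone. Electronic energies in the gas phase, barriers from the reactant at its lowest located minimum; both levels on geometries from B3LYP-D3(BJ)/def2-SVP. At B3LYP-D3(BJ)/def2-SVP this step's barrier is 16.0 kcal/mol, at B3LYP-D3(BJ)/def2-TZVP 17.2 kcal/mol: a move by +1.2 kcal/mol. Its class, 65 steps computed alike, has a median of +1.4 kcal/mol for that change, with eight of ten from +0.7 kcal/mol to +1.7 kcal/mol: this step lies inside that span. Take the barrier at B3LYP-D3(BJ)/def2-SVP of a next step computed alike and add the median of its class; the barrier at B3LYP-D3(BJ)/def2-TZVP should lie within 0.7 kcal/mol of that: it held in eight of ten or more of these steps. With nothing added this step's barriers at B3LYP-D3(BJ)/def2-SVP and at B3LYP-D3(BJ)/def2-TZVP lie 1.2 kcal/mol apart; once the median is added the distance is 0.2 kcal/mol (the sum: 17.4 kcal/mol): within the allowance. This step is itself among the 65 steps counted.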